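Which number is "the barrier" of this step, when one saddle point can be quoted in several ways?

Let us begin with the drawing: `CC(=O)O[C:9]([CH:2]=[CH2:3])=[CH2:6].FC(F)[CH:8]=[O:1]>>CC(=O)O[C:9]1=[CH:2][CH2:3][O:1][C@H:8](C(F)F)[CH2:6]1`. An acetoxy group sits on C9, the inner diene carbon bonded to C6 and C2. A difluoromethyl group sits on C8, the aldehyde carbon, whose oxygen is O1. As drawn, from left to right, this step is a hetero-Diels-Alder reaction of a diene with a heterodienophile.

Two new bonds, C6-C8 and C3-O1, close a six-membered ring in the product. C8-O1 drops to a single bond, as do C2-C3 and C6-C9, and C9-C2 rises to a double bond. The transition state is exo, and its reacting atoms form a ring of six atoms.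

How high is that saddle point above the two starting molecules? And what becomes of its height as the kind of energy changes?

We need a convention before any energy: the setting, unless another is named: electronic energy, ωB97M-V/def2-TZVP//B3LYP-D3(BJ)/def2-SVP, the gas phase, with a barrier measured from the separated molecules. Starting from the bare electronic energy, the step has a 17.3 kcal/mol barrier at ωB97M-V/def2-TZVP//B3LYP-D3(BJ)/def2-SVP in the gas phase, in electronic energy, above the separated molecules.

Now climb the ladder one rung at a time. With the zero-point energy included, the step shows a 19.2 kcal/mol barrier at ωB97M-V/def2-TZVP//B3LYP-D3(BJ)/def2-SVP in the gas phase, in electronic energy with zero-point energy, above the separated molecules. Enthalpy is the next rung, with an 18.2 kcal/mol barrier at ωB97M-V/def2-TZVP//B3LYP-D3(BJ)/def2-SVP in the gas phase, in enthalpy, above the separated molecules. Going from electronic energy to enthalpy at B3LYP-D3(BJ)/def2-SVP in the gas phase moves the barrier, counted from the separated molecules, by 0.9 kcal/mol: the two values count as about the same.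

Free energy comes next, and the harmonic treatment gives a 33.3 kcal/mol barrier at ωB97M-V/def2-TZVP//B3LYP-D3(BJ)/def2-SVP in the gas phase, in free energy (harmonic, 1 atm), above the separated molecules. Going from electronic energy to free energy (harmonic, 1 atm) at B3LYP-D3(BJ)/def2-SVP in the gas phase raises the barrier, counted from the separated molecules, by 16.0 kcal/mol. Treating the low modes after Grimme gives a 33.6 kcal/mol barrier at ωB97M-V/def2-TZVP//B3LYP-D3(BJ)/def2-SVP in the gas phase, in free energy (low modes after Grimme, 1 atm), above the separated molecules.

One choice remains. A standard state is the reference condition, a fixed gas pressure or a fixed concentration of dissolved molecules, to which each species' free energy is referred. Changing it gives the harmonic treatment a 31.4 kcal/mol barrier at ωB97M-V/def2-TZVP//B3LYP-D3(BJ)/def2-SVP in the gas phase, in free energy (harmonic, 1 M), above the separated molecules. With the low modes after Grimme, the same change gives a 31.7 kcal/mol barrier at ωB97M-V/def2-TZVP//B3LYP-D3(BJ)/def2-SVP in the gas phase, in free energy (low modes after Grimme, 1 M), above the separated molecules.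

Where does the step lead? The step ends with a reaction energy of -29.2 kcal/mol at ωB97M-V/def2-TZVP//B3LYP-D3(BJ)/def2-SVP in the gas phase, in electronic energy, between the minima at the two ends of the path. The geometry's own method gives a reaction energy of -26.2 kcal/mol at B3LYP-D3(BJ)/def2-SVP in the gas phase, in electronic energy, between the minima at the two ends of the path.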